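The reaction as drawn is `c1(Sc2c(Sc3ccccc3)c([c:9]c(C[C@@]3(C)[C@H]4[C@@](C)(C(C)=CCC4)CC[C@@H]3C)c2O)OC[CH:8]=[CH2:3])ccccc1>>C[C@@]12[C@H]([C@@]([C@@H](C)CC1)(Cc1c(c(Sc3ccccc3)c(c3[c:9]1[C@@H:8]([CH2:3])CO3)Sc1ccccc1)O)C)CCC=C2C`. C9 is a ring carbon with an open valence and no hydrogen. One neighbour on the ring carries the allyl ether oxygen, and the other carries the methylene group that links the ring to the large polycyclic unit. Further round the ring stand a hydroxyl group and two phenylthio groups. The ether oxygen is joined through a methylene group to C8, the inner alkene carbon, and C3 is the terminal alkene carbon. C8-C9 forms, and C3-C8 falls to a single bond. In the product C3 is a methylene end with the open valence. What happens here is an attack of an aryl radical on an allyl group that makes a five-membered ring.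

The forecaster reasoned that an unpaired electron in an in-plane orbital with strong s character would make the radical very reactive. It reasoned that the new sigma bond would release much energy, and it expected an early transition state. It expected the main cost to be bending the short tether to bring the alkene up to the radical. It also expected a cost from distorting the pi bond. The forecaster thought the forming bond should be long at the saddle point, and it expected the tether to compress that bond somewhat compared with intermolecular additions.

Now the optimised structures. The transition state has a C8-C9 distance of 2.32 Å at the saddle and a C3-C8 distance of 1.34 Å at the saddle point. The forecast of 2.29 Å for C8-C9 is 0.03 Å shorter than the calculated value. In the reactant the alkene shows C3-C8 of length 1.32 Å at the start of the path. The product has C8-C9 of length 1.53 Å in the path's last minimum and a C3-C8 distance of 1.48 Å at the product end of the path.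

For the energies, the zero is the path's first minimum, in gas-phase electronic energy. Both energies and geometries rest on a neural network potential, OrbMol v2. The computation returns a barrier of 1.7 kcal/mol for this step. The blind forecast of 5.0 kcal/mol for the barrier lies 3.3 kcal/mol over the calculated value. The energy balance of the step is a reaction energy of -33.5 kcal/mol, from the first minimum to the last. The barrier belongs to a single initial conformer. The potential was built to copy ωB97M-V with def2-TZVPD.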